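What does the drawing hold, before any energy is asked for? The step is written as `CC[B:2](CC)[CH2:9]/[CH:1]=[CH:8]/C1CC1>>CC[B:2](CC)[C@H:8](C1CC1)[CH:1]=[CH2:9]`. On the left, boron B2 carries two ethyl groups and sits on the methylene carbon C9. C1 stands between C9 and C8, and C8 bears the cyclopropyl ring. On the right, B2 sits on C8, which keeps the ring and now also carries the vinyl group. As drawn, from left to right, this step is a 1,3-borotropic shift of an allylboron compound.

Which bonds have to change? B2-C8 forms and B2-C9 breaks. C9-C1 rises to a double bond, and C1-C8 drops to a single bond.

What height should such a shift have? The forecaster reasoned that the empty p orbital on boron would let it slide along the allyl unit. It pictured a compact arrangement with boron and all three allyl carbons partly bonded. It judged that the ethyl groups on boron would add to the barrier.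

And what should the two ends cost? The forecaster argued that the cyclopropyl ring should stabilise the internal alkene of the reactant. It reasoned that the product should pay for its terminal vinyl group. It expected the gains at the substituted carbon to be too small to repay that. It concluded that the rearrangement should run uphill.

From what zero, and in what energy, is the height to be counted? Barriers are counted from the reactant at its lowest located minimum; unless something else is named they are given in electronic energy, in the gas phase, at ωB97M-V/def2-TZVP//B3LYP-D3(BJ)/def2-SVP. The calculation arrives at a barrier of 12.2 kcal/mol in electronic energy above the reactant at its lowest located minimum at ωB97M-V/def2-TZVP//B3LYP-D3(BJ)/def2-SVP in the gas phase. The blind forecast of 14.0 kcal/mol for the barrier in electronic energy above the reactant at its lowest located minimum at ωB97M-V/def2-TZVP//B3LYP-D3(BJ)/def2-SVP in the gas phase lies 1.8 kcal/mol over the calculated value and counts as a hit.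

How much of that number depends on the method? With the saddle point and the minima on both sides kept as optimised at B3LYP-D3(BJ)/def2-SVP, the barrier in electronic energy above the reactant at its lowest located minimum in the gas phase comes to 15.1 kcal/mol at B3LYP-D3(BJ)/def2-SVP, 10.0 kcal/mol at M06-2X/6-31G(d), 9.9 kcal/mol at PBE0-D3(BJ)/def2-SVP, 13.4 kcal/mol at ωB97X-D/6-311+G(d,p) and 12.2 kcal/mol at ωB97M-V/def2-TZVP. What does each change of method amount to, set against the geometry's own level? In electronic energy in the gas phase, the change from B3LYP-D3(BJ)/def2-SVP to M06-2X/6-31G(d)//B3LYP-D3(BJ)/def2-SVP lowers the barrier, counted from the reactant at its lowest located minimum, by 5.1 kcal/mol. Next, in electronic energy in the gas phase, the change from B3LYP-D3(BJ)/def2-SVP to PBE0-D3(BJ)/def2-SVP//B3LYP-D3(BJ)/def2-SVP lowers the barrier, counted from the reactant at its lowest located minimum, by 5.2 kcal/mol. The remaining comparison is this one: in electronic energy in the gas phase, the change from B3LYP-D3(BJ)/def2-SVP to ωB97X-D/6-311+G(d,p)//B3LYP-D3(BJ)/def2-SVP lowers the barrier, counted from the reactant at its lowest located minimum, by 1.7 kcal/mol.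

What does a surrounding medium do to the saddle point? Going from the gas phase to a conductor-like polarizable continuum model of acetonitrile at B3LYP-D3(BJ)/def2-SVP, in electronic energy, moves the barrier, counted from the reactant at its lowest located minimum, by 0.2 kcal/mol, which counts as about the same. Next, going from the gas phase to the SMD (solvation model based on density) continuum model of acetonitrile at B3LYP-D3(BJ)/def2-SVP, in electronic energy, moves the barrier, counted from the reactant at its lowest located minimum, by 0.2 kcal/mol, which counts as about the same. Turning to toluene, going from the gas phase to a conductor-like polarizable continuum model of toluene at B3LYP-D3(BJ)/def2-SVP, in electronic energy, moves the barrier, counted from the reactant at its lowest located minimum, by 0.1 kcal/mol, which counts as about the same. Its second model completes the set: going from the gas phase to the SMD (solvation model based on density) continuum model of toluene at B3LYP-D3(BJ)/def2-SVP, in electronic energy, moves the barrier, counted from the reactant at its lowest located minimum, by 0.5 kcal/mol, which counts as about the same.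

Where does the step lead? The path closes with a 4.4 kcal/mol reaction energy in electronic energy between the minima at the two ends of the path at B3LYP-D3(BJ)/def2-SVP in the gas phase. The calculation also yields a 3.1 kcal/mol reaction energy in electronic energy between the minima at the two ends of the path at ωB97M-V/def2-TZVP//B3LYP-D3(BJ)/def2-SVP in the gas phase. The step carries a 3.8 kcal/mol reaction energy in electronic energy between the separate, relaxed molecules of the two sides at ωB97M-V/def2-TZVP//B3LYP-D3(BJ)/def2-SVP in the gas phase. The blind forecast of 3.5 kcal/mol for the reaction energy in electronic energy between the separate, relaxed molecules of the two sides at ωB97M-V/def2-TZVP//B3LYP-D3(BJ)/def2-SVP in the gas phase lies 0.3 kcal/mol under the calculated value and counts as a hit.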